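The bonds to be made and broken in `F[B-:8](F)([CH2:1][CH:9]=[CH2:4])[N+:6](CC1CC1)=[CH2:2]>>F[B:8](F)[N:6](CC1CC1)[CH2:2][CH2:4][CH:9]=[CH2:1]` are C4-C2, which forms, and C1-B8, which breaks. The step drawn here, read from left to right, is a transfer of the allyl group from boron to the imine carbon within the adduct of an allylborane with an imine, over a ring of six, giving an aminoborane. In the reactant, B8 bears two fluorine atoms, the allyl group through C1, and N6, and it carries the formal negative charge. N6 carries the formal positive charge, is doubly bonded to C2 and holds a cyclopropylmethyl group. The allyl group has its double bond between C9 and C4, with C4 as its terminal methylene. Reading across to the product, C4-C9 drops to a single bond, C9-C1 rises to a double bond, and N6-C2 drops to a single bond. The product has no formal charges: N6 holds B8, C2 and the cyclopropylmethyl group, and a chain runs from C2 through C4 and C9 to the terminal methylene C1. At the saddle point the reacting atoms B8, N6, C2, C4, C9 and C1 form a ring of six atoms, which lie roughly as in the boat form of cyclohexane. The saddle point and the minima on both sides were optimised at B3LYP-D3(BJ)/def2-SVP in the gas phase, and every further level here is a single point on those geometries. How high is the barrier to this transfer at the level of the geometry? What does each of the further levels give for it? And how far does each number stand from the first?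

Energies are given in electronic energy at B3LYP-D3(BJ)/def2-SVP in the gas phase and a barrier is counted from the reactant at its lowest located minimum, unless something else is named. The transfer of the allyl group faces a barrier of 12.5 kcal/mol at B3LYP-D3(BJ)/def2-SVP in the gas phase, in electronic energy, above the reactant at its lowest located minimum. The next level keeps the basis set and gives the step a barrier of 14.8 kcal/mol at B3LYP/def2-SVP//B3LYP-D3(BJ)/def2-SVP in the gas phase, in electronic energy, above the reactant at its lowest located minimum. A change of both functional and basis set brings a barrier of 14.6 kcal/mol at M06-2X/6-31G(d)//B3LYP-D3(BJ)/def2-SVP in the gas phase, in electronic energy, above the reactant at its lowest located minimum. The step then has a barrier of 17.0 kcal/mol at ωB97M-V/def2-TZVP//B3LYP-D3(BJ)/def2-SVP in the gas phase, in electronic energy, above the reactant at its lowest located minimum. The final level in this series assigns it a barrier of 17.4 kcal/mol at ωB97X-D/6-311+G(d,p)//B3LYP-D3(BJ)/def2-SVP in the gas phase, in electronic energy, above the reactant at its lowest located minimum.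

Now the reaction energies, taken in the same order of levels. The conversion of the adduct into the aminoborane carries a reaction energy of -24.2 kcal/mol at B3LYP-D3(BJ)/def2-SVP in the gas phase, in electronic energy, between the reactant and the product, each at its lowest located minimum. The level with the same basis set gives a reaction energy of -23.8 kcal/mol at B3LYP/def2-SVP//B3LYP-D3(BJ)/def2-SVP in the gas phase, in electronic energy, between the reactant and the product, each at its lowest located minimum. The next entry in the series is a reaction energy of -25.9 kcal/mol at M06-2X/6-31G(d)//B3LYP-D3(BJ)/def2-SVP in the gas phase, in electronic energy, between the reactant and the product, each at its lowest located minimum. It is followed by a reaction energy of -24.8 kcal/mol at ωB97M-V/def2-TZVP//B3LYP-D3(BJ)/def2-SVP in the gas phase, in electronic energy, between the reactant and the product, each at its lowest located minimum. The series closes with a reaction energy of -24.9 kcal/mol at ωB97X-D/6-311+G(d,p)//B3LYP-D3(BJ)/def2-SVP in the gas phase, in electronic energy, between the reactant and the product, each at its lowest located minimum.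

Each barrier can now be placed beside the value at the level of the geometry, again in the same order. For the level that shares the basis set, set against B3LYP-D3(BJ)/def2-SVP, B3LYP/def2-SVP//B3LYP-D3(BJ)/def2-SVP raises the barrier, counted from the reactant at its lowest located minimum, by 2.3 kcal/mol; both barriers are in electronic energy in the gas phase. Turning to the next single point, set against B3LYP-D3(BJ)/def2-SVP, M06-2X/6-31G(d)//B3LYP-D3(BJ)/def2-SVP raises the barrier, counted from the reactant at its lowest located minimum, by 2.1 kcal/mol; both barriers are in electronic energy in the gas phase. For the third single point, set against B3LYP-D3(BJ)/def2-SVP, ωB97M-V/def2-TZVP//B3LYP-D3(BJ)/def2-SVP raises the barrier, counted from the reactant at its lowest located minimum, by 4.5 kcal/mol; both barriers are in electronic energy in the gas phase. For the final single point, set against B3LYP-D3(BJ)/def2-SVP, ωB97X-D/6-311+G(d,p)//B3LYP-D3(BJ)/def2-SVP raises the barrier, counted from the reactant at its lowest located minimum, by 4.9 kcal/mol; both barriers are in electronic energy in the gas phase.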